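`CC[C:5]1(CC)[N:3]=[N:6][C:7](CC#N)(CC#N)[S:4]1`

What barrier does the calculation give for the step below, how does it stand among its class, and what allowance does it leave on a next step of that class? Two ethyl groups sit on C5 and two cyanomethyl groups on C7, and these two carbons are the ring atoms next to S4 in the reactant `CC[C:5]1(CC)[N:3]=[N:6][C:7](CC#N)(CC#N)[S:4]1`. Each cyano group stands one methylene away from C7, while the ethyl groups on C5 carry none. The reaction as drawn is `CC[C:5]1(CC)[N:3]=[N:6][C:7](CC#N)(CC#N)[S:4]1>>CC[C:5](CC)=[S+:4][C-:7](CC#N)CC#N.[N:3]#[N:6]`. As drawn, from left to right, this step is a loss of dinitrogen from a 2,5-dihydro-1,3,4-thiadiazole to a reactive thiocarbonyl ylide, which goes on to a thiirane in the Barton-Kellogg olefination. The reactant is a five-membered ring that runs C5, N3, N6, C7, S4 and back to C5. Its one ring double bond joins N3 and N6, and each of these nitrogens has one ring carbon as its other neighbour. C5 and C7 each bear four non-hydrogen neighbours. Two bonds break, C5-N3 and N6-C7, one on each side of the nitrogen pair. The substituents on C5 and C7 differ, so these two bonds are inequivalent as drawn. N3-N6 rises to a triple bond in the departing dinitrogen `N#N`. What is new in `CC[C:5](CC)=[S+:4][C-:7](CC#N)CC#N` is an open chain: C5-S4 rises to a double bond, S4 bears a formal positive charge, and C7 bears a formal negative charge. Both barriers are electronic energies in the gas phase, counted from the reactant at its lowest located minimum, on geometries from B3LYP-D3(BJ)/def2-SVP. This step's barrier reads 33.7 kcal/mol at B3LYP-D3(BJ)/def2-SVP and 38.0 kcal/mol at ωB97M-V/def2-TZVP, a move by +4.3 kcal/mol. In its class 36 steps are computed alike, median move +4.7 kcal/mol; eight of ten are found in the span from +2.7 kcal/mol to +5.6 kcal/mol: this step lies inside that span. On a next step computed alike the B3LYP-D3(BJ)/def2-SVP barrier and the class's median together estimate the barrier that ωB97M-V/def2-TZVP would give, allowance 2.0 kcal/mol: the sum lay that near in eight of ten or more of the steps counted. This step's own barriers, 33.7 kcal/mol at B3LYP-D3(BJ)/def2-SVP and 38.0 kcal/mol at ωB97M-V/def2-TZVP, differ by 4.3 kcal/mol; the median puts the sum at 38.4 kcal/mol, a distance of 0.4 kcal/mol: within the allowance. This step is one of the 36 steps counted.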